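The forecaster began with the structures alone: `c1c(c(cc(c1)[C@@H]1n2c(ccn2)N(C(C)=C1c1n(c2ccc(cc2n1)S(Nc1ccccc1)(=O)=O)C)[C:7](=[O:9])[O:3][C:1]([CH3:2])(C)C)Cl)Cl>>n1c(n(c2ccc(cc21)S(=O)(Nc1ccccc1)=O)C)C1=C(C)N([C:7](=[O:3])[OH:9])c2n(ncc2)[C@H]1c1ccc(c(c1)Cl)Cl.[C:1](=[CH2:2])(C)C`. The forecaster thought at once of a cyclic elimination. The reaction is a loss of isobutene from a tert-butyl carbamate. On the left, C7 is the carbonyl carbon of the carbamate, bonded to O9, to O3 and to a ring nitrogen. O3 carries the tert-butyl group through C1, and C2 is one of its three methyl carbons, with H2 among its hydrogens. On the right, the former H2 sits on O9, and C1 and C2 are the double-bonded carbons of isobutene. One bond forms, O9-H2, and two break, O3-C1 and C2-H2. C7-O9 becomes a single bond, C7-O3 becomes double, and C1-C2 rises to a double bond.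

The forecaster pictured O9 reaching back for H2 as O3-C1 broke. It reasoned that the tertiary C1 would carry real cationic character. It expected the carbamate unit to develop as an anion-like leaving group. The forecaster reasoned that the pyrazole ring and the conjugated benzimidazole system would draw on the nitrogen lone pair. That nitrogen should then give the carbonyl less help than in a simple dialkyl carbamate. The carbamate should be a somewhat better leaving group, and O9 should be only moderately less basic. The forecaster expected a modest lowering compared with ordinary tert-butyl esters. In the gas phase nothing would stabilise the charge separation, so the forecaster expected no more than that modest lowering. It assumed that the cyclic transition state would lose little entropy, and that the free energy barrier would sit close to the enthalpy barrier. The forecaster pictured the hydrogen in flight near the midpoint. The forecaster reasoned that a strongly basic oxygen would pull on a methyl hydrogen acidified by the cationic centre beside it. H2 should sit slightly closer to C2 than to O9.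

The neural network potential OrbMol v2 yielded both geometries and energies. The potential was trained to match ωB97M-V with def2-TZVPD. Every electronic energy includes a correction from a small network trained on related steps at the potential's target DFT level. Energies are gas-phase free energy (Grimme's treatment of low modes, at 298 K and 1 atm), measured from the minimum at the start of the path. For this step the computation returns a 33.7 kcal/mol barrier; the blind guess of 34.0 kcal/mol for the barrier proved 0.3 kcal/mol too high. The step as a whole comes with a reaction energy of 7.8 kcal/mol, from one end of the path to the other, with the products together as one complex. A single starting conformer underlies the barrier.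

The bonds at the transition state can now be read one by one. The Wiberg bond orders were taken from GFN2-xTB. The saddle point shows O3-C1 with a bond order of 0.16 in the transition structure, C2-H2 with a bond order of 0.57 and O9-H2 with a bond order of 0.25. Around the carbamate carbon and in the isobutene part, the same structure has C7-O9 with a bond order of 1.40, C7-O3 with a bond order of 1.47 and C1-C2 with a bond order of 1.36.

Distances give the other reading. The bond to the tert-butyl group shows an O3-C1 separation of 1.47 Å at the path's start and an O3-C1 distance of 2.27 Å at the transition state. On the carbon side of H2, the structures show C2-H2 of length 1.09 Å at the path's reactant end and a C2-H2 distance of 1.23 Å at the saddle. The guess of 1.28 Å for C2-H2 turned out 0.05 Å too long. On the oxygen side of H2, the optimised structures have O9-H2 at 0.98 Å in the path's last minimum and an O9-H2 distance of 1.45 Å in the transition state. The forecast of 1.35 Å for O9-H2 ended up 0.10 Å too short. The thermal terms stem from the uncorrected potential.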